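The difluoromethyl member: `FC(F)[C:2](=[CH2:1])[N-:3][N+:5]#[C:6]c1ccccc1>>FC(F)[C:2]1=[N:3][N:5]=[C:6](c2ccccc2)[CH2:1]1`. The 3-pyridyl member: `c1ccc([C:6]#[N+:5][N-:3][C:2](c2cccnc2)=[CH2:1])cc1>>c1ccc([C:6]2=[N:5][N:3]=[C:2](c3cccnc3)[CH2:1]2)cc1`. The two reactions shown share their class: either one, taken from left to right as drawn, is a 1,5-electrocyclisation of an N-vinyl nitrile imine.

One group is swapped and nothing else: the difluoromethyl member has a difluoromethyl group on C2, the 3-pyridyl member a 3-pyridyl group on C2. Left-hand side, both members: an open chain, with a terminal methylene C1 double-bonded to C2, C2 singly bonded to N3, N3 singly bonded to N5, and N5 triply bonded to C6, which bears a phenyl group. N3 carries the formal negative charge and N5 the formal positive one. Right-hand side, both members: a neutral five-membered ring with two neighbouring nitrogen atoms. Its atoms run C1, C2, N3, N5, C6 and back to C1.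

The changes are the same for both members. The one new bond is C6-C1, a single bond joining the two ends of the chain. C2-C1 drops to a single bond. N3-C2 rises to a double bond. C6-N5, triple on the left, is double on the right. No bond is lost outright, and the two formal charges are gone.

Now the changed group. On the left it is attached to C2, and on the right it is attached to C2 as well, now a ring atom. So it sits directly on an atom whose bonds change: C2 is the atom shared by C2-C1 and N3-C2.

Lower means further towards the negative; at 1.0 kcal/mol or less apart, two reaction energies are too close to call; the reaction energies compared are electronic ones, from the single level B3LYP-D3(BJ)/def2-SVP; structures are not part of the comparison: reactants and products are the gas-phase ones in both media; right-hand side less left-hand side, taken between the reactant and the product, each at its lowest located minimum: that is either member's reaction energy. The reaction energies in the gas phase are -38.7 kcal/mol (the difluoromethyl member) and -41.9 kcal/mol (the 3-pyridyl member); the two differ by 3.2 kcal/mol, with the 3-pyridyl member the lower. The difluoromethyl member's reaction energy in a conductor-like polarizable continuum model of acetonitrile amounts to -41.7 kcal/mol, the 3-pyridyl member's to -45.1 kcal/mol: the 3-pyridyl member is lower in reaction energy by 3.4 kcal/mol. Run the 3-pyridyl member's reaction forwards and the difluoromethyl member's backwards, on paper: the energy of that exchange is the 3-pyridyl member's reaction energy less the difluoromethyl member's. From the gas phase to the conductor-like model of acetonitrile, -3.0 kcal/mol is the shift of the difluoromethyl member's reaction energy and -3.2 kcal/mol that of the 3-pyridyl member's; the difference reads -3.2 kcal/mol in the gas phase and -3.4 kcal/mol in the conductor-like model of acetonitrile and so changes by 0.2 kcal/mol. For this class the count runs over 86 pairs, which draw on 59 reactions: one reaction energy shifts by 3.5 kcal/mol and a pair's difference by 0.5 kcal/mol (median sizes); in eight pairs out of ten the difference changes by 1.0 kcal/mol at most; a lower member can be named in the gas phase in 54 pairs: in the conductor-like model of acetonitrile the same member is lower in 44, the other in none, and the call is too close in 10; this pair was itself counted. For a pair of the class that was not counted, the difference in the conductor-like model of acetonitrile can be put equal to the one in the gas phase, a rule that is off by 1.0 kcal/mol or less eight times out of ten; the ranking is kept in 44 of 54 ranked pairs; for a single reaction energy the median shift is 3.5 kcal/mol, two times the difference's 0.5 kcal/mol or more; agreement between the two settings is counted; the accuracy of the continuum model is a separate matter. The rule, applied to this pair, misses by 0.2 kcal/mol, within the 1.0 kcal/mol allowed; the ranking is the same both times: the 3-pyridyl member lies lower in the gas phase and in the conductor-like model of acetonitrile.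

How often such an estimate holds was counted on some computed cases of the class; for further cases it may hold less often.

B3LYP-D3(BJ)/def2-SVP puts the gas-phase reaction energies too high: on the same geometries ωB97M-V/def2-TZVP gives -50.5 kcal/mol for the difluoromethyl member and -52.4 kcal/mol for the 3-pyridyl member.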